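A: The step as drawn: `CCC(=O)/[C:2]([C:4](C(F)(F)F)=[O:5])=[C:8](\C)[O:7][C:9](C)=O>>CCC(=O)/[C:2](=[C:4](\C(F)(F)F)[O:5][C:9](C)=O)[C:8](C)=[O:7]`. The forecaster thought at once of the acetyl carbon C9 moving along one skeleton from O7 to O5.

B: What can be read off the drawing alone?

A: O7, C8, C2, C4 and O5 form a chain of five atoms. On the left, C9 is bonded to O7, C2 is doubly bonded to C8, and C4 carries the trifluoromethyl group and the carbonyl oxygen O5. On the right, C9 is bonded to O5, C2 is doubly bonded to C4, and O7 is the carbonyl oxygen on C8. So O5-C9 forms and O7-C9 breaks. The step drawn here, read from left to right, is a 1,5-shift of an acyl group between the two oxygens of an enol ester of a 1,3-dicarbonyl compound.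

B: What path did the forecaster have in mind?

A: The forecaster pictured one cyclic move, with C9 partly bonded to both oxygens at the saddle point.

B: And how did it reason toward a barrier?

A: The forecaster started from what a cyclic move without charge separation should cost. It argued that the trifluoromethyl group on C4 would make O5 a poor nucleophile and that this would push the barrier upward. It reasoned that the product would relieve the trifluoromethyl group of its adjacent carbonyl and that this would pull the barrier back. The two effects were expected to leave the barrier close to that starting cost.

B: What look did it give the transition state?

A: The forecaster expected the two partial bonds to be nearly equal, with O7-C9 slightly the shorter. It reasoned that the weak nucleophile O5 would keep O5-C9 the longer of the two. It concluded that the transition state would be central.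

B: Let us turn to the calculation. What is the footing for its energies?

A: What follows is electronic energy at ωB97M-V/def2-TZVP on geometries from B3LYP-D3(BJ)/def2-SVP in the gas phase wherever nothing else is named, with each barrier counted from the minimum at the reactant end of the path.

B: How high is the climb?

A: The calculation gives a 14.0 kcal/mol barrier in electronic energy above the minimum at the reactant end of the path at ωB97M-V/def2-TZVP//B3LYP-D3(BJ)/def2-SVP in the gas phase. The blind forecast of 27.0 kcal/mol for the barrier in electronic energy above the minimum at the reactant end of the path at ωB97M-V/def2-TZVP//B3LYP-D3(BJ)/def2-SVP in the gas phase was 13.0 kcal/mol too high.

B: Now the geometry, starting with the bond that breaks.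

A: The path opens with an O7-C9 distance of 1.39 Å at the reactant end of the path. The optimised saddle point has an O7-C9 distance of 1.76 Å at the transition state. The forecast of 1.88 Å for O7-C9 was 0.12 Å too long, which counts as a hit.

B: And the bond that forms?

A: That structure also has an O5-C9 distance of 1.77 Å. The forecast of 1.98 Å for O5-C9 was 0.21 Å too long. The path closes with an O5-C9 distance of 1.40 Å at the product end of the path.

B: Set the two partial bonds side by side.

A: O5-C9 at the transition state, 1.77 Å, and O7-C9, 1.76 Å, are about the same.

B: What do the electrons do on the way there?

A: The charges are IAO charges and the bond orders are of Wiberg's kind, in the IAO basis, at B3LYP-D3(BJ)/def2-SVP. The migrating carbon C9 starts with a charge of 0.54 e on C9 at the reactant end of the path and reaches a charge of 0.55 e on C9 at the transition state. The oxygen it leaves, O7, starts with a charge of -0.33 e on O7 at the reactant end of the path and reaches a charge of -0.36 e on O7 at the transition state.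

B: And the bond orders across the chain?

A: The saddle point has O5-C9 with a bond order of 0.44, beside O7-C9 with a bond order of 0.45. Along the skeleton stand C4-C2 with a bond order of 1.38, C2-C8 with a bond order of 1.23 and C8-O7 with a bond order of 1.47. The carbon-oxygen bond on the other side comes in with O5-C4 with a bond order of 1.41.

B: How far has each bond travelled by that point?

A: O5-C9 has covered 46% of the way to its product bond order, and O7-C9 has covered 55% of the way to its product bond order. The two forming and breaking bonds have made 50% of their change in bond order on average. The blind forecast that the transition state would be central holds: the saddle point is central.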